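Look at the two alkenes as drawn. In `[CH2:7]=[C:6](C)Br` the carbon C6 carries a methyl group and a bromine, and in `[CH2:7]=[C:6](C)C` it carries two methyl groups, while the other alkene carbon, C7, is a bare methylene end in both. The oxidant is the same in both, `[O:9]=[C:4]([O:1][OH:2])C(F)(F)F`, with the trifluoromethyl group on C4. The one change, bromine for methyl, sits directly on a carbon that gains a bond to O2. Across the step C7-O2 and C6-O2 form, O2-O1 breaks, O2-H2 breaks and H2-O9 forms.

The forecaster reasoned that the trifluoromethyl group would make O2 strongly electrophilic, and that the barrier would then hang on how nucleophilic the double bond would be. The forecaster expected the two methyl groups to push electron density into the double bond and to support the positive charge growing on the carbons. Bromine on C6 was expected to pull electron density away and to give only a little back through its lone pairs. The forecaster thought the positive charge would then sit next to a withdrawing halogen, at a cost in energy. It also judged that the bigger bromine would add a penalty of its own. The forecaster concluded that the methyl member would have the lower barrier, and it put a figure on the gap between the two.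

Energies are given in electronic energy at ωB97M-V/def2-TZVP//B3LYP-D3(BJ)/def2-SVP in the gas phase, unless something else is named, and a barrier is counted from the separated molecules. The blind forecast that the methyl member would have the lower barrier holds: the barrier in electronic energy above the separated molecules at ωB97M-V/def2-TZVP//B3LYP-D3(BJ)/def2-SVP in the gas phase for the bromo member, 20.3 kcal/mol, is higher than that for the methyl member, 14.7 kcal/mol. On the size of the gap, the blind forecast of 4.0 kcal/mol for the gap by which the methyl member would lie below the other, both barriers taken in electronic energy above the separated molecules at ωB97M-V/def2-TZVP//B3LYP-D3(BJ)/def2-SVP in the gas phase, came out 1.6 kcal/mol too small, which counts as a hit. With bromine in place of a methyl group on C6, the calculation finds that the barrier in electronic energy above the separated molecules at ωB97M-V/def2-TZVP//B3LYP-D3(BJ)/def2-SVP in the gas phase of the bromo member lies 5.6 kcal/mol above that of the methyl member.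

Now the transition states, one bond at a time. By bond order is meant the Wiberg bond order in the IAO basis, by charge the IAO charge, at B3LYP-D3(BJ)/def2-SVP. The swap sits on C6. The bond to look at next is C6-O2. C6-O2 at the transition state of the bromo member, 2.32 Å, is longer than that bond at the transition state of the methyl member, 2.22 Å. At the methylene end, C7-O2 at the transition state of the bromo member, 1.98 Å, is shorter than that bond at the transition state of the methyl member, 2.12 Å. Taking each alkene on its own, C6-O2 at the transition state of the methyl member, 2.22 Å, is longer than C7-O2, 2.12 Å, and C7-O2 is further along than C6-O2 at the transition state of the bromo member.

O2 is also leaving O1. The bond to read here is O2-O1. O2-O1 at the transition state of the bromo member, 1.82 Å, is longer than that bond at the transition state of the methyl member, 1.78 Å. O2-O1 is further along than H2-O9 at the transition state of the methyl member, and O2-O1 is further along than H2-O9 at the transition state of the bromo member. Then comes H2, on its way from O2 to O9. The calculation has H2-O9 at 1.72 Å at the transition state of the bromo member and H2-O9 at 1.75 Å at the transition state of the methyl member. The two members are about the same in the O2-H2 distance, the charge on O2, the charge on H2, the charge on O1 and the charge on O9, all at the transition state. The transition state is early in both members.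

The charge on the carbon that carries the swapped group comes next. The charge on C6 at the transition state of the bromo member, 0.04 e, is more negative than that at the transition state of the methyl member, 0.14 e. Last, where the step ends: the reaction energy in electronic energy between the separate, relaxed molecules of the two sides at ωB97M-V/def2-TZVP//B3LYP-D3(BJ)/def2-SVP in the gas phase for the methyl member, -54.4 kcal/mol, is lower than that for the bromo member, -53.3 kcal/mol.

Does the C6-O2 distance go along with the barrier here?

In this pair the lower barrier in electronic energy above the separated molecules at ωB97M-V/def2-TZVP//B3LYP-D3(BJ)/def2-SVP in the gas phase goes with the shorter C6-O2 distance at the transition state.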